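`CS[C:2](=[S:9])[O:7][CH2:4][CH2:6]C(F)(F)C(F)(F)F`

The bonds H6-S9, H6-C6 and C4-O7 are the ones to make and break in `CS[C:2](=[S:9])[O:7][CH2:4][CH2:6]C(F)(F)C(F)(F)F>>CS[C:2]([SH:9])=[O:7].FC(F)(F)C(F)(F)[CH:6]=[CH2:4]`.

As drawn, from left to right, this step is a Chugaev elimination.

What is the starting molecule? It is `CS[C:2](=[S:9])[O:7][CH2:4][CH2:6]C(F)(F)C(F)(F)F`, and its centre is C2. This carbon bears three groups: a methylsulfanyl group, a double bond to S9 and a single bond to O7. O7 is joined to C4, a methylene carbon, and C4 is joined to C6, a second methylene carbon. C6 carries the pentafluoroethyl group and two hydrogens, one of which is H6.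

Which atoms take part? There are six: H6, C6, C4, O7, C2 and S9. At the saddle point these reacting atoms form a ring of six atoms. The methylsulfanyl group stays on C2, and the pentafluoroethyl group stays on C6; no bond inside either group changes.

What is lost from the reactant? H6-C6 breaks, and C6 gives up that hydrogen. C4-O7 breaks, and this cuts the carbon chain from the oxygen. C2-S9 drops to a single bond.

What is new? H6-S9 is a new bond, and S9 now bears a hydrogen. O7-C2 rises to a double bond, and O7 is now a carbonyl oxygen. C6-C4 rises to a double bond, with C4 as a methylene end and C6 bearing one hydrogen beside the pentafluoroethyl group. The one molecule has become two: `CSC(=O)S` and `C=CC(F)(F)C(F)(F)F`.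

In this class one molecule passes through the saddle point; level, geometries and harmonic frequencies: B3LYP-D3(BJ)/def2-SVP, gas phase; both barriers count from the reactant at its lowest located minimum.

Added here is the change in zero-point energy, the energy that a molecule's vibrations keep even at absolute zero.

This reaction's barrier: 40.1 kcal/mol in electronic energy, 34.7 kcal/mol with zero-point energy; the correction is -5.4 kcal/mol.

In the 109 reactions counted for this class the median correction is -4.5 kcal/mol, four in five from -5.2 kcal/mol to -3.6 kcal/mol.

Taking 4.5 kcal/mol off the electronic barrier of each of these reactions gave the one with zero-point energy to within 0.9 kcal/mol in at least four cases in five: the margin to keep.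

40.1 kcal/mol less 4.5 kcal/mol leaves 35.6 kcal/mol; computed: 34.7 kcal/mol; the gap, 0.9 kcal/mol, lies inside the margin.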